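`CC(=O)/[CH:7]=[N+:8](/C)[O-:1].O=C1OC[CH:2]=[CH:9]1`

C7 carries an acetyl group and is double-bonded to N8. N8 carries a methyl group and O1, with a formal plus on N8 and a formal minus on O1. In the other molecule, C2 and C9 are the two ends of the double bond of a five-membered lactone ring: C9 is joined to the ring carbonyl carbon, C2 to the ring methylene carbon.

The reaction as drawn: `CC(=O)/[CH:7]=[N+:8](/C)[O-:1].O=C1OC[CH:2]=[CH:9]1>>CC(=O)[C@@H:7]1[N:8](C)[O:1][C@H:9]2C(=O)OC[C@@H:2]12`.

The step drawn here, read from left to right, is a 1,3-dipolar cycloaddition of a nitrone to an alkene.

C7-C2 and O1-C9 are the new bonds, and they close a second five-membered ring fused to the lactone. C7-N8 and C2-C9 each drop to a single bond. The path taken here is endo, with a carbonyl group s-trans to the reacting double bond beside it.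

The forecaster expected the acetyl group to pull electron density from the nitrone. It expected the lactone carbonyl to pull density from the alkene. Both partners would then be electron-poor, and neither would make a strongly matched partner for the other. That should push the barrier above that of a plain nitrone with a plain alkene. For the reaction energy, the forecaster reasoned that trading two pi bonds for two sigma bonds should release a good deal of energy. It thought the acetyl group would lose its conjugation with the dipole, and it expected the fused bicyclic product to pay back part of the gain.

Here the level is ωB97M-V/def2-TZVP//B3LYP-D3(BJ)/def2-SVP in the gas phase, energies are told in electronic energy and a barrier is measured from the separated molecules, save where something else is named.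

The calculation gives a barrier of 14.3 kcal/mol at ωB97M-V/def2-TZVP//B3LYP-D3(BJ)/def2-SVP in the gas phase, in electronic energy, above the separated molecules.

The blind forecast of 18.0 kcal/mol for the barrier in electronic energy above the separated molecules at ωB97M-V/def2-TZVP//B3LYP-D3(BJ)/def2-SVP in the gas phase proved 3.7 kcal/mol too high.

With zero-point energy, the saddle point stands at a barrier of 15.4 kcal/mol at ωB97M-V/def2-TZVP//B3LYP-D3(BJ)/def2-SVP in the gas phase, in electronic energy with zero-point energy, above the separated molecules.

The enthalpy of activation is the heat content of the saddle point minus that of the separated molecules, with vibrational and thermal terms included.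

The enthalpy entry is a barrier of 14.9 kcal/mol at ωB97M-V/def2-TZVP//B3LYP-D3(BJ)/def2-SVP in the gas phase, in enthalpy, above the separated molecules.

Going to free energy brings a barrier of 28.6 kcal/mol at ωB97M-V/def2-TZVP//B3LYP-D3(BJ)/def2-SVP in the gas phase, in free energy (harmonic, 1 atm), above the separated molecules.

Grimme's treatment of the low modes yields a barrier of 29.1 kcal/mol at ωB97M-V/def2-TZVP//B3LYP-D3(BJ)/def2-SVP in the gas phase, in free energy (low modes after Grimme, 1 atm), above the separated molecules.

The other standard state comes with a barrier of 26.7 kcal/mol at ωB97M-V/def2-TZVP//B3LYP-D3(BJ)/def2-SVP in the gas phase, in free energy (harmonic, 1 M), above the separated molecules.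

Both changes in one go leave a barrier of 27.2 kcal/mol at ωB97M-V/def2-TZVP//B3LYP-D3(BJ)/def2-SVP in the gas phase, in free energy (low modes after Grimme, 1 M), above the separated molecules.

Now keep the geometries and change the method.

On the geometries optimised at B3LYP-D3(BJ)/def2-SVP, the saddle point's and those of the minima on both sides, the barrier in electronic energy above the separated molecules in the gas phase comes to 9.2 kcal/mol at B3LYP-D3(BJ)/def2-SVP, 15.3 kcal/mol at B3LYP-D3(BJ)/def2-TZVP, 12.7 kcal/mol at M06-2X/6-311+G(d,p) and 14.3 kcal/mol at ωB97M-V/def2-TZVP.

Going from B3LYP-D3(BJ)/def2-SVP to B3LYP-D3(BJ)/def2-TZVP//B3LYP-D3(BJ)/def2-SVP, in electronic energy in the gas phase, raises the barrier, counted from the separated molecules, by 6.1 kcal/mol.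

Going from B3LYP-D3(BJ)/def2-SVP to M06-2X/6-311+G(d,p)//B3LYP-D3(BJ)/def2-SVP, in electronic energy in the gas phase, raises the barrier, counted from the separated molecules, by 3.5 kcal/mol.

Past the saddle point lies the product.

The path ends with a reaction energy of -17.8 kcal/mol at ωB97M-V/def2-TZVP//B3LYP-D3(BJ)/def2-SVP in the gas phase, in electronic energy, between the minima at the two ends of the path.

The geometry's own method has a reaction energy of -8.5 kcal/mol at B3LYP-D3(BJ)/def2-SVP in the gas phase, in electronic energy, between the minima at the two ends of the path.

The separated sides show a reaction energy of -27.0 kcal/mol at ωB97M-V/def2-TZVP//B3LYP-D3(BJ)/def2-SVP in the gas phase, in electronic energy, between the separate, relaxed molecules of the two sides.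

The blind forecast of -24.0 kcal/mol for the reaction energy in electronic energy between the separate, relaxed molecules of the two sides at ωB97M-V/def2-TZVP//B3LYP-D3(BJ)/def2-SVP in the gas phase proved 3.0 kcal/mol too high.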